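`C[C:1]([CH:2]=[CH2:5])=[CH2:6].C/[N:3]=[CH:7]/c1ccncc1`

Anyone drawing these four reactions starts from the same picture. The diene is `[CH2:5]=[CH:2][C:1](=[CH2:6])C`, with its methyl group on C1. C1 carries the end carbon C6, and its neighbour C2 carries the other end carbon C5. The imine has a methyl group on N3, and C7 carries one hydrogen and the group that varies. With the 4-pyridyl group as the example, the reaction as drawn is `C[C:1]([CH:2]=[CH2:5])=[CH2:6].C/[N:3]=[CH:7]/c1ccncc1>>C[C:1]1=[CH:2][CH2:5][C@H:7](c2ccncc2)[N:3](C)[CH2:6]1`.

Two bonds form in every member: C5-C7 and C6-N3. C2-C1 rises to a double bond, and C5-C2, C1-C6 and C7-N3 each drop to a single bond. The product ring as drawn holds six atoms: C1, C2, C5, C7, N3 and C6. In each member the reacting atoms make a ring of six atoms at the transition state.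

Only the group on C7 changes. It stands directly on a reacting atom, and the diene and the methyl group on N3 are the same in all four members. The four imines are `C/[N:3]=[CH:7]/c1ccncc1`, `CC/[CH:7]=[N:3]/C`, `C/[N:3]=[CH:7]/C1OCCO1` and `C/[N:3]=[CH:7]/C1CC1`. Two of the groups are plain carbon groups: ethyl is an open chain, and cyclopropyl is a ring of three carbons joined to C7 through one of them. The 1,3-dioxolan-2-yl group is a five-membered ring, joined to C7 through the carbon between its two oxygens. The 4-pyridyl group is a six-membered ring holding a nitrogen, joined to C7 through the ring carbon opposite that nitrogen.

From the structures alone one would expect the group on C7 to decide the order of the barriers. The forecaster reasoned that the diene would push electrons into the imine and that a more electron-poor C7 would give a lower barrier. The forecaster expected the lowest barrier from the 4-pyridyl member, since its ring should be conjugated with the imine and its ring nitrogen should draw electrons away. The forecaster judged that the 1,3-dioxolan-2-yl member would come second, since its two oxygens should pull electrons from C7. The forecaster thought that the cyclopropyl member would come third, with its group a weak donor. The ethyl member should then give the highest barrier, since a simple alkyl group would release electrons and bring no conjugation.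

Now for the climb itself. Unless something else is named, barriers are counted from the separated molecules and given in electronic energy, in the gas phase, at ωB97M-V/def2-TZVP//B3LYP-D3(BJ)/def2-SVP. The blind forecast that the barriers would rise in the order the 4-pyridyl member, the 1,3-dioxolan-2-yl member, the cyclopropyl member and the ethyl member does not hold: in rising order of the barrier in electronic energy above the separated molecules at ωB97M-V/def2-TZVP//B3LYP-D3(BJ)/def2-SVP in the gas phase: the 1,3-dioxolan-2-yl member, 22.8 kcal/mol; the 4-pyridyl member, 24.0 kcal/mol; the ethyl member, 26.4 kcal/mol, and the cyclopropyl member, 27.2 kcal/mol, about the same. The four barriers span a range of 4.4 kcal/mol between the lowest and the highest value of the barrier in electronic energy above the separated molecules at ωB97M-V/def2-TZVP//B3LYP-D3(BJ)/def2-SVP in the gas phase in the series.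

With the barriers in hand, the next thing to look at is the energy of the whole reaction. In rising order of the reaction energy in electronic energy between the separate, relaxed molecules of the two sides at ωB97M-V/def2-TZVP//B3LYP-D3(BJ)/def2-SVP in the gas phase: the 1,3-dioxolan-2-yl member, -35.1 kcal/mol; the 4-pyridyl member, -33.3 kcal/mol, and the cyclopropyl member, -33.0 kcal/mol, and the ethyl member, -32.4 kcal/mol, about the same.

Then come the transition states themselves, and what the two new bonds look like there. By bond order is meant the Wiberg bond order in the IAO basis, by charge the IAO charge, at B3LYP-D3(BJ)/def2-SVP. The transition state is early in all four members. The bond to look at now is C5-C7, at the carbon that carries the varying group. In rising order of the length of C5-C7 at the transition state: the 1,3-dioxolan-2-yl member, 2.24 Å; the ethyl member, 2.31 Å; the cyclopropyl member, 2.52 Å; the 4-pyridyl member, 2.65 Å. Does the C5-C7 distance go along with the barrier here? Among the four members, in three of the five pairs that differ in both, the lower barrier in electronic energy above the separated molecules at ωB97M-V/def2-TZVP//B3LYP-D3(BJ)/def2-SVP in the gas phase goes with the shorter C5-C7 distance at the transition state, in the other two with the longer: the two do not go one way together. The other new bond is C6-N3, on the nitrogen end of the imine. In rising order of the length of C6-N3 at the transition state: the 4-pyridyl member, 1.85 Å, and the cyclopropyl member, 1.86 Å, about the same; the ethyl member, 1.99 Å; the 1,3-dioxolan-2-yl member, 2.06 Å. C6-N3 is further along than C5-C7 at the transition state of the 4-pyridyl member, and at the transition state of the cyclopropyl member, C6-N3 is further along than C5-C7.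

That leaves the charges on the atoms of the new bonds. Start with the diene end of C5-C7: in rising order of the charge on C5 at the transition state: the cyclopropyl member, -0.34 e; the 4-pyridyl member, -0.31 e, and the ethyl member, -0.31 e, and the 1,3-dioxolan-2-yl member, -0.30 e, about the same. On the imine side of that contact, in rising order of the charge on C7 at the transition state: the 1,3-dioxolan-2-yl member, -0.04 e, and the 4-pyridyl member, -0.03 e, about the same; the cyclopropyl member, 0.00 e, and the ethyl member, 0.00 e, about the same. The nitrogen remains. The calculation finds N3 with a charge of -0.19 e at the transition state of the 4-pyridyl member and N3 with a charge of -0.24 e at the transition state of the ethyl member. The remaining two members have N3 with a charge of -0.26 e at the transition state of the 1,3-dioxolan-2-yl member and N3 with a charge of -0.20 e at the transition state of the cyclopropyl member. Does the charge on N3 go along with the barrier here? Among the four members, in two of the three pairs that differ in both, the lower barrier in electronic energy above the separated molecules at ωB97M-V/def2-TZVP//B3LYP-D3(BJ)/def2-SVP in the gas phase goes with the more negative charge on N3 at the transition state, in the other one with the less negative: the two do not go one way together; in two further pairs the barrier differs though that charge does not.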